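Which groups sit on the reacting atoms? The reaction as drawn is `[CH:3]#[N+:5][S-:2].C[C:4]1=[CH:8]CCCC1=O>>C[C@@:4]12C(=O)CCC[C@@H:8]1[S:2][N:5]=[CH:3]2`. The step drawn here, read from left to right, is a 1,3-dipolar cycloaddition of a nitrile sulfide to an alkene.

What does the nitrile sulfide bring? It is a chain of three heavy atoms, C3, N5 and S2, in that order. C3 carries one hydrogen and has a triple bond to N5. N5 stands in the middle, carries the formal positive charge and has no hydrogen. S2 stands at the other end, carries the formal negative charge and is bonded to N5 alone.

What does the alkene bring? It is a cyclohexenone, a six-membered ring with its double bond between C4 and C8. C4 carries a methyl group and is bonded to the carbonyl carbon of the ring, so the carbonyl group sits directly next to the alkene. C8 carries one hydrogen and is bonded to a ring methylene group. Three methylene groups lead from C8 round the ring to the carbonyl carbon.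

Which atoms are joined? The carbon end of the nitrile sulfide goes to the carbon with the methyl group, and the sulfur end goes to the carbon with the hydrogen. Two bonds form: C3-C4 and S2-C8.

Which bonds already present change? C4-C8 drops to a single bond. C3-N5 is drawn triple in the reactant and double in the product.

What is new in the product? A five-membered ring of C3, C4, C8, S2 and N5 shares the carbons C4 and C8 with the six-membered ring. C4 now bears the methyl group, the carbonyl carbon, C3 and C8, and C8 bears sulfur. C3 keeps its hydrogen, the formal charges are gone, and C4 and C8 are both drawn as stereocentres.

Counted from the separated molecules; in this class two molecules meet at the saddle point; all at B3LYP-D3(BJ)/def2-SVP in the gas phase, the geometries and harmonic frequencies too. The energy that vibrations keep at absolute zero, the zero-point energy, differs between starting point and saddle point: that difference is added. A correction of +1.3 kcal/mol leads from 2.1 kcal/mol in electronic energy to 3.4 kcal/mol with zero-point energy. 491 reactions of the class are counted: their median correction is +1.0 kcal/mol, and four of five run from +0.7 kcal/mol to +1.3 kcal/mol. Among these reactions a correction of +1.0 kcal/mol brought the electronic barrier to the one with zero-point energy, within a margin of 0.3 kcal/mol, in at least four cases in five. This reaction's own sum, 3.1 kcal/mol, misses the computed 3.4 kcal/mol by 0.3 kcal/mol: inside the margin.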